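Look at which groups sit on the reacting atoms in this reaction: `O=c1o[cH:6][cH:7][cH:1][c:5]1F.CS[C:3]#[C:4]C>>CS[C:3]1=[C:4](C)[C@@H:6]2OC(=O)[C@@:5]1(F)[CH:1]=[CH:7]2`. The step drawn here, read from left to right, is a Diels-Alder reaction of a 2-pyrone with an alkyne. What sits on the reacting carbons of the pyrone `O=c1o[cH:6][cH:7][cH:1][c:5]1F`? C5 carries the fluorine and stands next to the carbonyl carbon, and C6 carries a hydrogen and stands next to the ring oxygen. And on the alkyne `C[C:4]#[C:3]SC`? C3 carries the methylthio group, and C4 carries the methyl group. Which bonds are new? C5-C3 forms, and C6-C4 forms. What happens to the bonds that remain between the reacting atoms? C5-C1 drops to a single bond, and so does C7-C6. C1-C7 rises to a double bond. C3-C4 drops from a triple to a double bond. What do you get? In the product `CS[C:3]1=[C:4](C)[C@H:6]2[CH:7]=[CH:1][C@:5]1(F)C(=O)O2`, C5 and C6 are bridgeheads joined by three two-atom links: C3 with C4, C1 with C7, and the carbonyl carbon with the ring oxygen. The structures are the gas-phase ones throughout, and a solvent model is laid on them in single-point calculations; every barrier here is an electronic energy at B3LYP-D3(BJ)/def2-SVP; as its zero a barrier has the separated molecules. This step's barrier is 15.5 kcal/mol in the gas phase and 16.6 kcal/mol in a conductor-like polarizable continuum model of toluene: the change of medium shifts the barrier by +1.1 kcal/mol. Taking the 389 counted steps of the class together, this change of medium moves the barrier by +0.7 kcal/mol in the median; +0.3 kcal/mol to +1.2 kcal/mol covers eight of ten steps; this step belongs to those counted and lies within that span. As for a further step of this class, the barrier in the conductor-like model of toluene is estimated as the one in the gas phase plus 0.7 kcal/mol; that estimate has a margin of 0.5 kcal/mol (so far does the span reach from its median); the margin is as wide as the shift scatters in the class and says nothing of a model's accuracy; at 0.5 kcal/mol the margin is over half of the median's 0.7 kcal/mol: the rule says which way the barrier shifts rather than how far. Carried out on this step, the rule gives 15.5 kcal/mol plus 0.7 kcal/mol, that is 16.2 kcal/mol; the calculation in the conductor-like model of toluene gives 16.6 kcal/mol, a distance of 0.4 kcal/mol, inside the margin; without the 0.7 kcal/mol of the rule the gap is 1.1 kcal/mol.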